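The forecaster in this case had limited material. It could see the two structures, the bonds that change, the level and the medium; it could see no number of the calculation. The step as drawn is `Clc1ccccc1[N:3]=[N+:9]=[N-:8].COC(=O)[CH:5]=[CH2:1]>>COC(=O)[C@H:5]1[N:3](c2ccccc2Cl)[N:9]=[N:8][CH2:1]1`. As drawn, from left to right, this step is a 1,3-dipolar cycloaddition of an azide to an alkene. Partner A is `[N-:8]=[N+:9]=[N:3]c1ccccc1Cl`, which bears N3, N8 and N9, and partner B is `[CH2:1]=[CH:5]C(=O)OC`, which bears C1 and C5. In partner A the nitrogen N3 carries the chlorinated aryl ring, N9 stands in the middle of the chain and N8 is the bare terminal nitrogen. In partner B the carbon C5 bears the ester group and C1 is the methylene end of the double bond. Two bonds form, N3-C5 and N8-C1, and the product is a ring of five atoms holding N3, N9, N8, C1 and C5. N3-N9 and C5-C1 each drop to a single bond.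

The forecaster reasoned that the linear dipole must bend considerably on the way to the ring. It thought that the delocalisation of the azide would be disturbed. It expected the ester group to lower the barrier somewhat but not dramatically, and it committed to a figure counted from the complex of the two partners. The forecaster expected the two forming bonds to be unequal at the transition state. N8-C1 should be the shorter one, because it would join what the forecaster took for the strongest donor and acceptor sites, mistaking N8 for the nucleophilic end, which in an azide is the substituted nitrogen, here N3. N3-C5 should be the longer one, because on that same mistaken premise the aryl-bearing nitrogen should be the weaker nucleophile. The forecaster concluded that the transition state would be central.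

The geometry comes next. The optimised saddle point has a single imaginary frequency of 404i cm-1, and the path has a single stage. The five reacting atoms form a ring there, and the carbonyl group on C5 is s-cis. At the aryl-bearing nitrogen the structure has N3-C5 measuring 2.18 Å at the transition state; the forecast of 2.35 Å for N3-C5 is 0.17 Å longer than the calculated value. At the terminal nitrogen the calculation locates N8-C1 measuring 1.98 Å. The forecast of 2.15 Å for N8-C1 is 0.17 Å longer than the calculated value. The ring of the product, for comparison, has N3-C5 measuring 1.47 Å at the product end of the path and N8-C1 measuring 1.48 Å.

The look of the transition state is a question of bond orders. Charges are IAO charges and bond orders are Wiberg bond orders in the IAO basis, at B3LYP-D3(BJ)/def2-SVP. For the two new bonds the saddle point shows a bond order of 0.30 for N3-C5 at the transition state and a bond order of 0.47 for N8-C1. Among the bonds present in the partners, the same structure has a bond order of 1.38 for N3-N9, a bond order of 1.45 for C5-C1 and a bond order of 2.06 for N8-N9. N3-C5 has covered 31% of the way to its product bond order, and N8-C1 has covered 46% of the way to its product bond order. On average the two forming bonds stand at 39% of their change in bond order, with a synchronicity of 0.81 at the transition state. The blind forecast that the transition state would be central does not hold: the transition state is early.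

Energy is the remaining question, and the level is ωB97M-V/def2-TZVP//B3LYP-D3(BJ)/def2-SVP in the gas phase, the energies are given in electronic energy and a barrier is counted from the complex of the two partners, unless something else is named. For the two partners at the saddle point, the electronic distortion energy of partner A at B3LYP-D3(BJ)/def2-SVP in the gas phase, 22.8 kcal/mol, is larger than that of partner B, 7.6 kcal/mol. Set against these costs, the calculation has an electronic interaction energy of -22.1 kcal/mol between the two distorted partners at the transition state at B3LYP-D3(BJ)/def2-SVP in the gas phase. For acetonitrile as the medium, the barrier, counted from the separated molecules, moves by 0.9 kcal/mol on the way from the gas phase into the SMD (solvation model based on density) continuum model of acetonitrile, at B3LYP-D3(BJ)/def2-SVP, in electronic energy: the two values count as about the same. For toluene as the medium, the barrier, counted from the separated molecules, moves by 0.5 kcal/mol on the way from the gas phase into the SMD (solvation model based on density) continuum model of toluene, at B3LYP-D3(BJ)/def2-SVP, in electronic energy: the two values count as about the same. The overall energy change of the step is a reaction energy of -20.9 kcal/mol in electronic energy between the minima at the two ends of the path at ωB97M-V/def2-TZVP//B3LYP-D3(BJ)/def2-SVP in the gas phase. Keeping the structures of the saddle point and of the minima on both sides as B3LYP-D3(BJ)/def2-SVP gave them, the barrier in electronic energy above the complex of the two partners in the gas phase is 17.0 kcal/mol at B3LYP-D3(BJ)/def2-SVP, 21.4 kcal/mol at M06-2X/6-311+G(d,p), 15.9 kcal/mol at PBE0-D3(BJ)/def2-SVP, 17.2 kcal/mol at PBE0-D3(BJ)/def2-TZVP and 21.3 kcal/mol at ωB97M-V/def2-TZVP. The blind forecast of 18.5 kcal/mol for the barrier in electronic energy above the complex of the two partners at ωB97M-V/def2-TZVP//B3LYP-D3(BJ)/def2-SVP in the gas phase lies 2.8 kcal/mol under the calculated value.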